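Start with the drawing and ask what sits on each reacting carbon: `O=c1o[cH:5][cH:1][cH:4][cH:2]1.CC/[CH:3]=[CH:8]/[N+](=O)[O-]>>CC[C@H:3]1[C@@H:2]2C(=O)O[C@@H:5]([CH:1]=[CH:4]2)[C@@H:8]1[N+](=O)[O-]`. The first partner is a six-membered ring of five carbons and one oxygen. In that ring, C5 is bonded to the ring oxygen and C2 to the carbonyl carbon. In the second partner, C3 carries the ethyl group and C8 the nitro group. Which bonds change? Two bonds form, C2-C3 and C5-C8. C3-C8 drops to a single bond, and C1-C4 rises to a double bond.

The step drawn here, read from left to right, is a Diels-Alder reaction of a 2-pyrone with an alkene.

What would you expect for the climb? The forecaster reasoned that the lactone ring would give up cyclic delocalization as its end carbons bent. The forecaster judged the ring a poor diene for that reason. It reasoned that the nitro group would pull density from the double bond and activate it strongly. The forecaster argued that the ring oxygen should favour C5 as the nucleophilic end (a mistake, since it favours the far end, C2) and that the nitro group should favour C3 as the electrophilic end. On that mistaken premise, pairing C5 with C8 would be the less matched choice, though by polarity it is the matched one. The forecaster concluded that the barrier would sit a little above that of the supposedly better-matched pairing but stay accessible.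

And the energy of the whole step? The forecaster reasoned that turning two pi bonds into two sigma bonds should release energy. It expected part of that gain to be spent on the lost delocalization and on the bicyclic skeleton, so the step should be moderately downhill.

For everything that comes next, energies are given in electronic energy at ωB97M-V/def2-TZVP//B3LYP-D3(BJ)/def2-SVP in the gas phase and a barrier is counted from the separated molecules, unless something else is named.

How high is the saddle point, then? The calculation arrives at a barrier that comes to 21.2 kcal/mol in electronic energy above the separated molecules at ωB97M-V/def2-TZVP//B3LYP-D3(BJ)/def2-SVP in the gas phase. The blind forecast of 22.0 kcal/mol for the barrier in electronic energy above the separated molecules at ωB97M-V/def2-TZVP//B3LYP-D3(BJ)/def2-SVP in the gas phase came out 0.8 kcal/mol too high, which counts as a hit.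

From where is that climb counted? You have just counted it from the separated molecules. Now move the zero to the complex of the two partners, and you get a barrier that comes to 27.3 kcal/mol in electronic energy above the complex of the two partners at ωB97M-V/def2-TZVP//B3LYP-D3(BJ)/def2-SVP in the gas phase. How far apart do the two zeros lie? Counted from the complex of the two partners the barrier in electronic energy at B3LYP-D3(BJ)/def2-SVP in the gas phase is 8.4 kcal/mol higher than counted from the separated molecules. One caution: in a basis of this size each partner borrows the other's basis functions once the two are close, which lowers the complex and the transition state by a few kcal/mol against the separated molecules (basis-set superposition).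

Next, keep the geometries and change only the method. On the geometries optimised at B3LYP-D3(BJ)/def2-SVP, the saddle point's and those of the minima on both sides, the barrier in electronic energy above the separated molecules in the gas phase comes to 16.5 kcal/mol at B3LYP-D3(BJ)/def2-SVP, 16.9 kcal/mol at M06-2X/6-31G(d), 21.2 kcal/mol at M06-2X/def2-TZVP, 22.0 kcal/mol at ωB97X-D/6-311+G(d,p) and 21.2 kcal/mol at ωB97M-V/def2-TZVP. Take the first comparison: going from B3LYP-D3(BJ)/def2-SVP to M06-2X/6-31G(d)//B3LYP-D3(BJ)/def2-SVP, in electronic energy in the gas phase, moves the barrier, counted from the separated molecules, by 0.4 kcal/mol: the two values count as about the same. In the second, going from B3LYP-D3(BJ)/def2-SVP to M06-2X/def2-TZVP//B3LYP-D3(BJ)/def2-SVP, in electronic energy in the gas phase, raises the barrier, counted from the separated molecules, by 4.7 kcal/mol. And in the third, going from B3LYP-D3(BJ)/def2-SVP to ωB97X-D/6-311+G(d,p)//B3LYP-D3(BJ)/def2-SVP, in electronic energy in the gas phase, raises the barrier, counted from the separated molecules, by 5.5 kcal/mol.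

Where does the step lead? The path ends with a -22.9 kcal/mol reaction energy in electronic energy between the minima at the two ends of the path at ωB97M-V/def2-TZVP//B3LYP-D3(BJ)/def2-SVP in the gas phase. The method of the geometries gives a -15.8 kcal/mol reaction energy in electronic energy between the minima at the two ends of the path at B3LYP-D3(BJ)/def2-SVP in the gas phase. The relaxed molecules give a -29.1 kcal/mol reaction energy in electronic energy between the separate, relaxed molecules of the two sides at ωB97M-V/def2-TZVP//B3LYP-D3(BJ)/def2-SVP in the gas phase. The blind forecast of -21.0 kcal/mol for the reaction energy in electronic energy between the separate, relaxed molecules of the two sides at ωB97M-V/def2-TZVP//B3LYP-D3(BJ)/def2-SVP in the gas phase came out 8.1 kcal/mol too high.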